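The bond to break in `C[C@@:4]1(C2CCC2)[CH2:6][CH:3]=[N:1]1>>C/[C:4](C1CCC1)=[N:1]\[CH:3]=[CH2:6]` is C6-C4, and no new bond between separate atoms has to be made. The starting material is a four-membered ring, and the product is an open chain. Around the ring the bonding shifts as well: C3-N1 drops to a single bond, N1-C4 rises to a double bond, and C6-C3 rises to a double bond.

Now the one change. In that ring, C4 carries a methyl group and a cyclobutyl group. The second compound, `CC(=O)O[C@:4]1(C)[CH2:6][CH:3]=[N:1]1`, has an acetoxy group in place of the cyclobutyl group, joined to C4 through an oxygen, and everything else stays as it was. I will call the two the cyclobutyl member and the acetoxy member. The change sits directly on C4, an atom that loses a bond in this step.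

As someone who makes small rings, I have three questions. How high is the barrier to opening in each member? What does the top of that barrier look like around the breaking bond? And where does each opening end in energy?

The barrier comes first. Unless something else is named, an energy here is an electronic energy at ωB97M-V/def2-TZVP on geometries from B3LYP-D3(BJ)/def2-SVP in the gas phase and a barrier is counted from the reactant at its lowest located minimum. For the swap on C4, from the acetoxy member to the cyclobutyl member the barrier in electronic energy above the reactant at its lowest located minimum at ωB97M-V/def2-TZVP//B3LYP-D3(BJ)/def2-SVP in the gas phase goes up by 4.6 kcal/mol, from 33.3 kcal/mol to 37.9 kcal/mol.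

Next, the top of each barrier. The group sits on C4. The bond to ask about is C6-C4. How long is it at that point? In the calculation, C6-C4 at the transition state of the acetoxy member, 2.13 Å, is shorter than that bond at the transition state of the cyclobutyl member, 2.17 Å. A distance is one measure of a breaking bond, and its bond order is another. The bond orders are of Wiberg's kind, in the IAO basis, at B3LYP-D3(BJ)/def2-SVP. How much of its bond order has C6-C4 given up by then? The share of its change in bond order that C6-C4 has made at the transition state of the acetoxy member, 50%, and that at the transition state of the cyclobutyl member, 49%, are about the same. And where on the path does each transition state stand? Here the transition state is central in both members.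

Where does the step end? Each ring opens to its chain, `C=C/N=C(\C)C1CCC1` from the cyclobutyl member and `C=C/N=C(\C)OC(C)=O` from the acetoxy member. Setting the two ends side by side, the reaction energy in electronic energy between the reactant and the product, each at its lowest located minimum at ωB97M-V/def2-TZVP//B3LYP-D3(BJ)/def2-SVP in the gas phase for the cyclobutyl member, -3.6 kcal/mol, is higher than that for the acetoxy member, -4.7 kcal/mol.

The barriers can also be read a second way, on the energies that came with the geometries: the barrier in electronic energy above the reactant at its lowest located minimum at B3LYP-D3(BJ)/def2-SVP in the gas phase for the acetoxy member, 28.8 kcal/mol, is lower than that for the cyclobutyl member, 34.0 kcal/mol.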